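`C/[N:1]=[N+:6](\C)[N-:8]C(=O)C(F)(F)F.C=CC[CH:7]=[CH2:3]>>C=CC[C@H:7]1[N:8](C(=O)C(F)(F)F)[N:6](C)[N:1](C)[CH2:3]1`

`CC(=O)[N-:8]/[N+:6](C)=[N:1]/C.C=CC[CH:7]=[CH2:3]>>C=CC[C@@H:7]1[N:8](C(C)=O)[N:6](C)[N:1](C)[CH2:3]1`

Read from left to right, both reactions drawn here are of one class: each is a 1,3-dipolar cycloaddition of an azimine to an alkene.

The single change between the two structures lies on N8: the trifluoroacetyl member carries a trifluoroacetyl group there, and the acetyl member an acetyl group. The group is bonded through its carbonyl carbon directly to N8, one of the atoms that takes on a new bond, and the two groups differ in the three atoms on the carbon beyond that carbonyl, fluorine in the one and hydrogen in the other. The azimine is an open chain of three nitrogens: N1 bears a methyl group and is doubly bonded to N6, N6 bears a second methyl group and a formal positive charge, and N8 bears the formal negative charge. The alkene partner is a five-carbon chain with a double bond at each end. One of these double bonds reacts, C3-C7, with C3 as its methylene end and C7 as the carbon bearing the rest of the chain. In both members N1-C3 forms and N8-C7 forms, closing the ring. N1-N6 drops to a single bond, C3-C7 drops to a single bond, and no bond is drawn as breaking. Each product is a saturated five-membered ring of N1, N6, N8, C7 and C3, with methyl groups on N1 and N6, the changed group on N8, and an allyl group on C7, whose double bond is drawn unchanged.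

The level and the medium stay the same throughout: B3LYP-D3(BJ)/def2-SVP, in the gas phase; no lower barrier is named where the two lie within 1.0 kcal/mol; both kinds of energy are asked on one set of geometries, optimised at B3LYP-D3(BJ)/def2-SVP, with the harmonic frequencies from there; either member's barrier starts from the separated molecules; to get the zero-point-corrected energy, the harmonic vibrations' zero-point energy is added to the electronic energy.

For the trifluoroacetyl member the barrier in electronic energy is 4.7 kcal/mol, for the acetyl member it is 6.1 kcal/mol; the gap is 1.4 kcal/mol, and the lower barrier is the trifluoroacetyl member's.

In the zero-point-corrected energy, the trifluoroacetyl member has a barrier of 6.0 kcal/mol and the acetyl member one of 7.7 kcal/mol; between the two lies a gap of 1.7 kcal/mol, the trifluoroacetyl member being the lower.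

Going from electronic energy to the zero-point-corrected energy, the barrier of the trifluoroacetyl member moves by +1.3 kcal/mol, that of the acetyl member by +1.6 kcal/mol: the gap (the acetyl member's barrier less the trifluoroacetyl member's) goes from +1.4 kcal/mol to +1.7 kcal/mol and so moves by 0.3 kcal/mol.

For the 189 pairs counted in this class, which 162 reactions make up, barriers move by 1.7 kcal/mol in the median, gaps by 0.2 kcal/mol, each taken without its sign; in eight of ten pairs the gap moves by 0.4 kcal/mol at most; the order that is called in electronic energy, in 117 pairs, stands in the zero-point-corrected energy in 112, is turned round in none and is too close to call in 5; the count holds this pair too.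

With a further pair of the class in view, the estimate of the gap in the zero-point-corrected energy is the gap in electronic energy, to within 0.4 kcal/mol in eight cases of ten; a single barrier is another matter: its median move, 1.7 kcal/mol, is at least twice the gap's, 0.2 kcal/mol; these numbers leave aside how near the harmonic treatment comes to the truth.

Worked on this pair: a move of 0.3 kcal/mol, within the 0.4 kcal/mol that eight of ten keep; the trifluoroacetyl member has the lower barrier in electronic energy and in the zero-point-corrected energy alike: the order holds.

How often such an estimate holds was counted on some computed cases of the class; for further cases it may hold less often.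

Outside that comparison, on the same geometries, the more reliable ωB97M-V/def2-TZVP gives electronic barriers of 11.9 kcal/mol for the trifluoroacetyl member and 12.2 kcal/mol for the acetyl member. By those values the two barriers are too close to rank. With zero-point energy, by the same corrections as above, they become 13.2 kcal/mol for the trifluoroacetyl member and 13.8 kcal/mol for the acetyl member, so there the two barriers are too close to rank.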